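`[N-:4]=[N+:5]=[O:9].C=CCN1C(=O)[CH:1]=[CH:2]C1=O`

The bonds to make are O9-C1 and N4-C2, and the scheme that holds them is `[N-:4]=[N+:5]=[O:9].C=CCN1C(=O)[CH:1]=[CH:2]C1=O>>C=CCN1C(=O)[C@H:1]2[O:9][N:5]=[N:4][C@H:2]2C1=O`. As drawn, from left to right, this step is a 1,3-dipolar cycloaddition of nitrous oxide to an alkene.

Nitrous oxide is a chain of three atoms, N4, N5 and O9, with N5 in the middle. As drawn, N5 carries a formal plus charge, N4 a formal minus charge, and O9 none. N4 and O9 are the two chain ends, and each takes on a new partner in this step. N5 takes on no new partner, and it keeps its links to both chain ends.

The other molecule is a maleimide with an allyl group on its ring nitrogen. That ring has five atoms: the nitrogen, two carbonyl carbons, C1 and C2. C1 and C2 are joined by the ring's double bond, and each bears one hydrogen and one carbonyl carbon. The molecule has a second carbon-carbon double bond, at the end of the allyl group. The scheme leaves that one untouched, along with both carbonyl groups and the ring nitrogen.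

O9-C1 forms and N4-C2 forms, one at each end of the ring's double bond. C1-C2 drops to a single bond, and O9-N5 drops to a single bond. Every atom joined on the left stays joined on the right.

The product holds a new five-membered ring of C1, O9, N5, N4 and C2, fused to the old ring along C1-C2. C1 now bears O9 and C2 bears N4, and both are drawn as stereocentres. A double bond joins the two nitrogens in the drawing, and the formal charges are gone.

Counted from the separated molecules; in this class two molecules meet at the saddle point; all at B3LYP-D3(BJ)/def2-SVP in the gas phase, the geometries and harmonic frequencies too. The energy that vibrations keep at absolute zero, the zero-point energy, differs between starting point and saddle point: that difference is added. 24.4 kcal/mol in electronic energy, 25.2 kcal/mol with zero-point energy: a correction of +0.8 kcal/mol. In the 76 reactions counted for this class the median correction is +0.8 kcal/mol, four in five from +0.5 kcal/mol to +1.1 kcal/mol. A margin of 0.3 kcal/mol around the electronic barrier plus 0.8 kcal/mol took in at least four in five of these reactions: keep it for a further reaction. Here: 24.4 kcal/mol plus 0.8 kcal/mol makes 25.2 kcal/mol, against 25.2 kcal/mol computed: 0.0 kcal/mol apart, inside the margin.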